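`CC(=O)Oc1cc[n:1]cc1.C[C:3](=[O:5])[O:4][OH:9]`

What sits at the reacting atoms, before anything is assumed? N1 is the ring nitrogen of a pyridine, and the ring position opposite it carries an acetoxy group. O9 is the outer oxygen of a peroxide: it bears H9 and is bonded to O4. O4 is attached to C3, and C3 also carries a methyl group and the carbonyl oxygen O5.

The step as drawn is `CC(=O)Oc1cc[n:1]cc1.C[C:3](=[O:5])[O:4][OH:9]>>CC(=O)Oc1cc[n+:1]([O-:9])cc1.C[C:3]([OH:5])=[O:4]`.

As drawn, from left to right, this step is an oxidation of a pyridine at nitrogen to its N-oxide by a peracid.

The drawing settles which bonds change: N1-O9 forms and H9-O5 forms, while O9-H9 breaks and O9-O4 breaks. It settles no energy, so what could be argued from the structures alone? The forecaster reasoned that a cyclic transfer would keep charge build-up small. The forecaster judged the acetoxy group mildly withdrawing on balance. It reasoned that the lone pair on N1 would be a little less available than in a plain pyridine. The barrier should then sit a bit above that of a plain pyridine. The forecaster argued that a weak peroxide linkage would give way to a strong dative nitrogen-oxygen bond. It concluded that the step should be strongly downhill.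

What must be fixed before a number can be trusted to mean anything? Unless something else is named, an energy here is an electronic energy at ωB97M-V/def2-TZVP on geometries from B3LYP-D3(BJ)/def2-SVP in the gas phase and a barrier is counted from the separated molecules.

How high, then, is the saddle point? The calculation gives a barrier of 22.7 kcal/mol in electronic energy above the separated molecules at ωB97M-V/def2-TZVP//B3LYP-D3(BJ)/def2-SVP in the gas phase.

The blind forecast of 17.0 kcal/mol for the barrier in electronic energy above the separated molecules at ωB97M-V/def2-TZVP//B3LYP-D3(BJ)/def2-SVP in the gas phase lies 5.7 kcal/mol under the calculated value.

Is that bare figure safe to quote once the vibrations enter? Take zero-point energy to begin with. Going from electronic energy to electronic energy with zero-point energy at B3LYP-D3(BJ)/def2-SVP in the gas phase moves the barrier, counted from the separated molecules, by 0.4 kcal/mol: the two values count as about the same.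

What about enthalpy? Going from electronic energy to enthalpy at B3LYP-D3(BJ)/def2-SVP in the gas phase moves the barrier, counted from the separated molecules, by 0.3 kcal/mol: the two values count as about the same.

The next question for a sceptic is how the vibrations are treated. The harmonic treatment arrives at a barrier of 31.8 kcal/mol in free energy (harmonic, 1 atm) above the separated molecules at ωB97M-V/def2-TZVP//B3LYP-D3(BJ)/def2-SVP in the gas phase.

The treatment of low modes after Grimme gives each vibration an entropy between that of a harmonic oscillator and that of a free rotor, closer to the rotor the softer the vibration, and it leaves zero-point energy and enthalpy harmonic. With this treatment the saddle point stands at a barrier of 34.2 kcal/mol in free energy (low modes after Grimme, 1 atm) above the separated molecules at ωB97M-V/def2-TZVP//B3LYP-D3(BJ)/def2-SVP in the gas phase.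

What remains open is the standard state. The harmonic treatment now yields a barrier of 29.9 kcal/mol in free energy (harmonic, 1 M) above the separated molecules at ωB97M-V/def2-TZVP//B3LYP-D3(BJ)/def2-SVP in the gas phase. The low-mode treatment yields a barrier of 32.3 kcal/mol in free energy (low modes after Grimme, 1 M) above the separated molecules at ωB97M-V/def2-TZVP//B3LYP-D3(BJ)/def2-SVP in the gas phase.

Where does the step lead? The step has a -19.8 kcal/mol reaction energy in electronic energy between the separate, relaxed molecules of the two sides at ωB97M-V/def2-TZVP//B3LYP-D3(BJ)/def2-SVP in the gas phase.

The blind forecast of -34.0 kcal/mol for the reaction energy in electronic energy between the separate, relaxed molecules of the two sides at ωB97M-V/def2-TZVP//B3LYP-D3(BJ)/def2-SVP in the gas phase lies 14.2 kcal/mol under the calculated value.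

The path has a -25.8 kcal/mol reaction energy in electronic energy between the minima at the two ends of the path at ωB97M-V/def2-TZVP//B3LYP-D3(BJ)/def2-SVP in the gas phase.

It also has a -28.0 kcal/mol reaction energy in electronic energy between the minima at the two ends of the path at B3LYP-D3(BJ)/def2-SVP in the gas phase.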